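Student: What has to happen to the bonds in `CC(C)(C(F)(F)F)[C:1]#[CH:6].C[BH:7]C>>CC(C)(C(F)(F)F)/[CH:1]=[CH:6]/[B:7](C)C`?

Tutor: Two bonds have to be made, C6-B7 and C1-H7, and one has to be broken, B7-H7. As drawn, from left to right, this step is a hydroboration of an alkyne by a free monomeric borane, boron and hydrogen adding to one side over four centres. The alkyne on the left is `[CH:6]#[C:1]C(C)(C)C(F)(F)F`. Its triple bond joins C1 and C6. C6 is the terminal carbon and carries a hydrogen of its own. C1 carries a carbon that bears two methyl groups and a trifluoromethyl group. The borane on the left is `C[BH:7]C`, dimethylborane, in which B7 holds two methyl groups and H7. On the right stands `C[B:7](C)/[CH:6]=[CH:1]/C(C)(C)C(F)(F)F`, one molecule that holds every atom of both reactants. H7 passes from B7 to C1, and the new bond from B7 goes to C6. C6-C1, a triple bond on the left, is a double bond on the right. C6 now carries B7 and its own hydrogen, and C1 carries the former H7 and the carbon with the two methyl groups and the trifluoromethyl group. The neighbours of B7 on the right are three carbons: C6 and the two methyl carbons. The drawing places B7 and the carbon on C1 trans across the double bond.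

By reaction energy is meant the difference between the separate, relaxed molecules of the two sides; all energies are electronic energies in the gas phase; the geometries come from B3LYP-D3(BJ)/def2-SVP and stay the same at both levels. For this step the calculation gives a reaction energy of -50.2 kcal/mol at M06-2X/def2-TZVP and of -52.0 kcal/mol at ωB97M-V/def2-TZVP: the reaction energy shifts by -1.8 kcal/mol. In this class, with 104 steps counted, the median shift is -1.9 kcal/mol and eight of ten fall between -2.3 kcal/mol and -1.4 kcal/mol; this step, one of those counted, lies inside that span. On a further step of the class, the class's rule gives that step's reaction energy at ωB97M-V/def2-TZVP as the one at M06-2X/def2-TZVP less 1.9 kcal/mol, give or take 0.5 kcal/mol, as far as that span reaches from the median; what the margin covers is the shift's spread among the counted steps, not the error of either level. This step by the rule: -50.2 kcal/mol less 1.9 kcal/mol comes to -52.1 kcal/mol; at ωB97M-V/def2-TZVP the calculation gives -52.0 kcal/mol; the two values lie 0.1 kcal/mol apart, inside the margin.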